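`C=[CH:2][CH:7](O)[CH:9](N)[NH:5]C`

The ring of four reacting atoms at the saddle point runs through N5, C2, C7 and C9 of this reaction: `C=[CH:2][CH:7](O)[CH:9](N)[NH:5]C>>N/[CH:9]=[CH:7]/O.C=[CH:2][NH:5]C`. What changes in this step is this: a carbon-nitrogen bond forms, a carbon-carbon bond breaks, a carbon-nitrogen bond breaks and a carbon-carbon single bond becomes a double bond; the class of this step holds steps that start from one molecule, taken from two public data sets and computed anew, that share one pattern of such changes with it. The class takes in which changing bonds share an atom and leaves out all else in a structure; in size the members go up to 10 non-hydrogen atoms. The reactant, `C=[CH:2][CH:7](O)[CH:9](N)[NH:5]C`, is a single open chain. Its vinyl group is attached through C2, which bears one hydrogen and a double bond to a methylene end. C2 is bonded to C7, a carbon that bears a hydroxyl group and one hydrogen. C7 is bonded to C9, which bears an amino group, one hydrogen and the nitrogen N5. N5 is the nitrogen of a methylamino group, with one hydrogen and one methyl group. The step splits this chain into two molecules, `N/[CH:9]=[CH:7]/O` and `C=[CH:2][NH:5]C`. C7-C2 breaks, and the vinyl group is lost from C7. C9-N5 breaks, and the methylamino group is lost from C9. N5-C2 forms between these two groups. C9-C7 rises to a double bond, which in `N/[CH:9]=[CH:7]/O` has a hydroxyl group on C7 and an amino group on C9, each carbon with one hydrogen. In `C=[CH:2][NH:5]C` the new bond puts N5, with its methyl group and one hydrogen, on C2. The two barriers are taken from the minimum at the reactant end of the path; one level serves throughout, B3LYP-D3(BJ)/def2-SVP in the gas phase, for geometries and harmonic frequencies too; in this class one molecule passes through the saddle point. The energy that vibrations keep at absolute zero, the zero-point energy, differs between starting point and saddle point: that difference is added to the electronic barrier. -2.9 kcal/mol: that is the correction of this step, whose barrier is 74.4 kcal/mol in electronic energy and 71.5 kcal/mol with zero-point energy. 387 steps of the class are counted: their median correction is -2.6 kcal/mol, and four of five run from -3.4 kcal/mol to -1.6 kcal/mol; this step's correction lies inside that range. On a further step of the class take 2.6 kcal/mol off the electronic barrier and keep a margin of 1.0 kcal/mol: that held in at least four of five counted steps. On this step the rule predicts 71.8 kcal/mol, the calculation finds 71.5 kcal/mol, 0.3 kcal/mol away, inside the margin.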